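In `O=[N+]([O-])[C:7]#[C:4][CH2:8][O:3][CH:2]=[CH2:6]>>O=[N+]([O-])[C:7]([CH2:6][CH:2]=[O:3])=[C:4]=[CH2:8]` one new bond has to be made: C6-C7 forms. One bond has to be broken: O3-C8 breaks. As drawn, from left to right, this step is a propargyl Claisen-type [3,3]-sigmatropic rearrangement to an allene.

The reactant `[CH2:6]=[CH:2][O:3][CH2:8][C:4]#[C:7][N+](=O)[O-]` is an ether with two different carbon arms on O3. On one side O3 is bonded to C2, a vinyl carbon bearing one hydrogen, and C2 is doubly bonded to the terminal methylene carbon C6. On the other side O3 is bonded to the methylene carbon C8, which is joined to the alkyne carbon C4. C4 is triply bonded to C7, and C7 bears the nitro group, drawn with a formally positive nitrogen and a formally negative oxygen. The atoms C6, C2, O3, C8, C4 and C7 make up an open chain in the reactant, which contains no ring. At the saddle point the reacting atoms form a ring of six atoms.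

Four further bonds change order in the same step. C2-O3 rises to a double bond, and C6-C2 drops to a single bond. C8-C4 rises to a double bond, and C4-C7 changes from a triple bond to a double bond. The nitro group stays on C7, and its own bonds are drawn alike on both sides of the arrow.

The product `[CH2:8]=[C:4]=[C:7]([CH2:6][CH:2]=[O:3])[N+](=O)[O-]` is new in two units: an aldehyde group at C2, which is attached through C6 to C7, and an allene unit spanning C7, C4 and C8, with C4 at its centre and a methylene end at C8. C7 now bears the nitro group and C6.

Electronic energies in the gas phase, barriers from the reactant at its lowest located minimum; both levels on geometries from B3LYP-D3(BJ)/def2-SVP. The barrier of this step: 25.8 kcal/mol at M06-2X/def2-TZVP; 24.7 kcal/mol at ωB97M-V/def2-TZVP; the move, -1.1 kcal/mol. Among the 112 steps of its class computed alike the median move is -1.2 kcal/mol; between -1.8 kcal/mol and -0.9 kcal/mol lie eight of ten: this step lies inside that span. Add the class's median to a barrier at M06-2X/def2-TZVP: in eight of ten or more of these steps the sum lay within 0.6 kcal/mol of the barrier at ωB97M-V/def2-TZVP; on a next step of the class allow for as much. Tried on this step: 24.6 kcal/mol expected, 24.7 kcal/mol found at ωB97M-V/def2-TZVP: off by 0.1 kcal/mol, inside the allowance.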